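The reactant `F[C:6]1=[CH:8][CH2:9][N:1]=[N:4][CH2:2]1` is a six-membered ring. A fluorine atom sits on C6, which is drawn with a double bond to C8. Each end of that alkene carries a methylene group, C2 on the side of the fluorine and C9 on the other side, and the two methylene carbons are bridged by the azo unit N1 and N4. On the way to `[CH2:9]=[CH:8][C:6](=[CH2:2])F` and `[N:1]#[N:4]`, C9-N1 breaks and C2-N4 breaks. C9-C8 rises to a double bond, C6-C2 rises to a double bond and N1-N4 rises to a triple bond, while C8-C6 drops to a single bond. The azo unit leaves as dinitrogen.

How high is the saddle point of this step, and how does the answer depend on what is counted as the barrier? A convention comes before any value: energies are given in electronic energy at ωB97M-V/def2-TZVP//B3LYP-D3(BJ)/def2-SVP in the gas phase, unless something else is named, and a barrier is counted from the reactant at its lowest located minimum. Under that convention the step shows a 12.4 kcal/mol barrier in electronic energy above the reactant at its lowest located minimum at ωB97M-V/def2-TZVP//B3LYP-D3(BJ)/def2-SVP in the gas phase.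

The kind of energy is varied next. Adding the vibrational ground-state term yields a 10.6 kcal/mol barrier in electronic energy with zero-point energy above the reactant at its lowest located minimum at ωB97M-V/def2-TZVP//B3LYP-D3(BJ)/def2-SVP in the gas phase. Thermal terms then lead to a 10.7 kcal/mol barrier in enthalpy above the reactant at its lowest located minimum at ωB97M-V/def2-TZVP//B3LYP-D3(BJ)/def2-SVP in the gas phase. The free energy of activation is the difference in free energy between the saddle point and the reactant minimum, with thermal and entropic contributions of both included. In the harmonic treatment it appears as a 10.8 kcal/mol barrier in free energy (harmonic, 1 atm) above the reactant at its lowest located minimum at ωB97M-V/def2-TZVP//B3LYP-D3(BJ)/def2-SVP in the gas phase. With the low modes handled separately, the result is a 10.7 kcal/mol barrier in free energy (low modes after Grimme, 1 atm) above the reactant at its lowest located minimum at ωB97M-V/def2-TZVP//B3LYP-D3(BJ)/def2-SVP in the gas phase. After the change of standard state, the harmonic value is a 10.8 kcal/mol barrier in free energy (harmonic, 1 M) above the reactant at its lowest located minimum at ωB97M-V/def2-TZVP//B3LYP-D3(BJ)/def2-SVP in the gas phase.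

What do other levels return on the same geometries? Side by side, the barrier in electronic energy above the reactant at its lowest located minimum in the gas phase, always with the saddle point and the minima on both sides as optimised at B3LYP-D3(BJ)/def2-SVP, comes to 9.4 kcal/mol at B3LYP-D3(BJ)/def2-SVP, 8.7 kcal/mol at B3LYP/6-31G(d), 11.9 kcal/mol at PBE0-D3(BJ)/def2-TZVP, 13.0 kcal/mol at ωB97X-D/6-311+G(d,p) and 12.4 kcal/mol at ωB97M-V/def2-TZVP. Against the level of the geometry itself, going from B3LYP-D3(BJ)/def2-SVP to B3LYP/6-31G(d)//B3LYP-D3(BJ)/def2-SVP, in electronic energy in the gas phase, moves the barrier, counted from the reactant at its lowest located minimum, by 0.7 kcal/mol, which counts as about the same. For the next functional, going from B3LYP-D3(BJ)/def2-SVP to PBE0-D3(BJ)/def2-TZVP//B3LYP-D3(BJ)/def2-SVP, in electronic energy in the gas phase, raises the barrier, counted from the reactant at its lowest located minimum, by 2.5 kcal/mol. In the same comparison, going from B3LYP-D3(BJ)/def2-SVP to ωB97X-D/6-311+G(d,p)//B3LYP-D3(BJ)/def2-SVP, in electronic energy in the gas phase, raises the barrier, counted from the reactant at its lowest located minimum, by 3.5 kcal/mol.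

The medium comes at the end. For toluene, going from the gas phase to a conductor-like polarizable continuum model of toluene at B3LYP-D3(BJ)/def2-SVP, in electronic energy, moves the barrier, counted from the reactant at its lowest located minimum, by 1.0 kcal/mol, which counts as about the same, and going from the gas phase to the SMD (solvation model based on density) continuum model of toluene at B3LYP-D3(BJ)/def2-SVP, in electronic energy, raises the barrier, counted from the reactant at its lowest located minimum, by 1.5 kcal/mol. For acetonitrile, going from the gas phase to a conductor-like polarizable continuum model of acetonitrile at B3LYP-D3(BJ)/def2-SVP, in electronic energy, raises the barrier, counted from the reactant at its lowest located minimum, by 1.7 kcal/mol, and going from the gas phase to the SMD (solvation model based on density) continuum model of acetonitrile at B3LYP-D3(BJ)/def2-SVP, in electronic energy, raises the barrier, counted from the reactant at its lowest located minimum, by 2.5 kcal/mol.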